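Which bonds change in this molecule when it rearranges, and what sits at each reacting atom?

Look at the drawing, and start with the groups at the reacting atoms: `CC[C:5](=O)[O:4]/[CH:1]=[N:2]/c1ccc(C#N)cc1>>CC[C:5](=O)[N:2](c1ccc(C#N)cc1)[CH:1]=[O:4]`.

As drawn, from left to right, this step is a Mumm rearrangement.

Only one molecule is involved, and its four reacting atoms lie in an unbranched chain: C5, O4, C1, N2. Take them one at a time along that chain. C5 is the carbonyl carbon of a propanoyl group: it bears an ethyl group and a doubly bonded oxygen, and its third bond runs to O4. O4 is a bridging oxygen, singly bonded to C5 on one side and to C1 on the other. C1 bears one hydrogen and a double bond to N2. N2 bears a benzene ring, and that ring has a cyano group at the position para to N2.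

Now the changes, one bond at a time. N2-C5 forms. O4-C5 breaks. C1-O4 rises to a double bond. C1-N2 drops to a single bond.

What is new in the product sits at N2: it now bears three carbon substituents, the propanoyl group through C5, a formyl group through C1, and the ring. O4 is now the formyl oxygen.

In the steps of this class one molecule passes through the saddle point; either barrier is a height above the reactant at its lowest located minimum; energies, harmonic frequencies and geometries are from B3LYP-D3(BJ)/def2-SVP, gas phase. Vibrations keep half a quantum each even at absolute zero: the zero-point energy; its change on the way to the saddle point goes into the barrier. This step's barrier: 22.1 kcal/mol in electronic energy, 21.4 kcal/mol with zero-point energy; the correction is -0.7 kcal/mol. Four in five corrections among 155 counted steps of this class fall between -1.1 kcal/mol and -0.6 kcal/mol; the median is -0.8 kcal/mol; the step told here lies inside that range. The electronic barrier of a further step, lowered by 0.8 kcal/mol, estimates the barrier with zero-point energy; the margin, 0.3 kcal/mol, was enough for at least four in five counted steps. What the median correction gives here, 21.3 kcal/mol, misses the computed 21.4 kcal/mol by 0.1 kcal/mol: inside the margin.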